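`N[C:6](=[CH2:5])[CH:2]=[CH2:7]`

I start with the ring. Four carbon atoms take part: C5, C6, C2 and C7. In the open molecule `N[C:6](=[CH2:5])[CH:2]=[CH2:7]` they make a chain. C5 is a methylene end, doubly bonded to C6. C6 bears the amino group and is singly bonded to C2. C2 is doubly bonded to C7, the other methylene end. In `N[C:6]1=[CH:2][CH2:7][CH2:5]1` the chain has become a four-membered ring.

I go through the bonds one by one. C5-C7 forms; it joins the two methylene ends. C6-C5 drops to a single bond. C6-C2 rises to a double bond. C2-C7 drops to a single bond. The amino group stays on C6 throughout, and the nitrogen is outside the ring of reacting atoms.

Now my questions. Where on the path does the transition state lie? Do the four bonds change in one go or in separate stages? How high is the barrier? How close do C5 and C7 stand at each point I look at?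

I need conventions before any number. On energies: energies are given in electronic energy at B3LYP-D3(BJ)/def2-SVP in the gas phase, unless something else is named, and a barrier is counted from the minimum at the reactant end of the path. On bonding: the bond orders are of Wiberg's kind, in the IAO basis.

I take the question of stages at once. The calculation finds that along the path the bonds change in one stage.

I walk from the reactant end. What I watch is the gap between the two methylene ends. That is where the one new bond is made. In the computed path, at 22% of the stretch of the path in which the bonds change the electronic energy at B3LYP-D3(BJ)/def2-SVP in the gas phase is 28.0 kcal/mol above the minimum at the reactant end of the path, with C5-C7 at 2.40 Å (bond order 0.22).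

Next I look for the top. I keep my eye on the same pair of atoms and ask where the energy peaks. On the computed path the transition state comes at 56% of the stretch of the path in which the bonds change. At that place, at 56% of the stretch of the path in which the bonds change the electronic energy at B3LYP-D3(BJ)/def2-SVP in the gas phase is 42.0 kcal/mol above the minimum at the reactant end of the path, with C5-C7 at 2.15 Å (bond order 0.62). On its character, judged by how far the bond changes have come, the transition state is central. For the new bond itself, C5-C7 reaches half of its change at 50% of the stretch of the path in which the bonds change.

I commit to the height now. The path itself has a barrier in electronic energy above the minimum at the reactant end of the path at B3LYP-D3(BJ)/def2-SVP in the gas phase that comes to 42.0 kcal/mol. A second energy on the same geometry yields a barrier in electronic energy above the minimum at the reactant end of the path at ωB97M-V/def2-TZVP//B3LYP-D3(BJ)/def2-SVP in the gas phase that comes to 42.7 kcal/mol.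

One thing is left. I want to see the ring close to the product end of the stretch. How long is the new bond there, and what is its bond order? Where does the energy stand? I look at C5 and C7 once again, and the computed answer is that at 95% of the stretch of the path in which the bonds change the electronic energy at B3LYP-D3(BJ)/def2-SVP in the gas phase is 24.1 kcal/mol above the minimum at the reactant end of the path, with C5-C7 at 1.83 Å (bond order 0.93).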